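`CO[C:4](=O)[C@@:9]1(C)[CH:8]=[CH:7][CH:6]=[C:5]1OC(C)C`

A: The reactant has a five-membered carbon ring. C9 carries a methyl group and the ester group, whose carbonyl carbon is C4. One ring neighbour of C9, C5, bears the isopropoxy group; the other, C8, bears hydrogen.

B: And the step as drawn?

A: The step is drawn as `CO[C:4](=O)[C@@:9]1(C)[CH:8]=[CH:7][CH:6]=[C:5]1OC(C)C>>CO[C:4](=O)[C@@H:8]1[C:9](C)=[C:5](OC(C)C)[CH:6]=[CH:7]1`.

B: Which bonds does the drawing change?

A: C4-C8 forms and C4-C9 breaks, so the ester group moves to C8 and the methyl group stays on C9. C9-C5 rises to a double bond, and C7-C6 rises to a double bond. C8-C7 drops to a single bond, and C6-C5 drops to a single bond. The step drawn here, read from left to right, is a [1,5]-sigmatropic shift of an acyl group around a cyclopentadiene ring.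

B: What would one expect from the structures alone?

A: The forecaster reasoned that the ring would stay intact throughout. It expected a single rearrangement with one transition state and no intermediate.

B: And the two bonds?

A: The forecaster pictured a bridge with C4 roughly equidistant from C8 and C9. Such a bridge should let the two bonds change in concert. The transition state should sit near the midpoint of the path.

B: How high should the climb be?

A: The forecaster thought the carbonyl pi system would interact with the ring in the bridge. That should make the ester group mobile. The methyl group and the isopropoxy group should lower the barrier somewhat further.

B: Turning to the calculation, how many stages does the path have?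

A: The blind forecast that the path would run in one stage holds: the path has a single stage.

B: What do the energies and bond orders refer to?

A: The level is B3LYP-D3(BJ)/def2-SVP in the gas phase and the energies are given in electronic energy, unless something else is named; a barrier is counted from the minimum at the reactant end of the path. Bond orders are Wiberg bond orders in the IAO basis and charges are IAO charges.

B: Where does the transition state lie?

A: The transition state lies at 47% of the stretch of the path in which the bonds change. The blind forecast that the transition state would be central holds: the two forming and breaking bonds have made 50% of their change in bond order at the transition state, on average: by that measure (under 40% early, over 60% late) it is central; where it lies on the way, in per cent of the stretch, is another measure.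

B: What do C4-C8 and C4-C9 look like near there?

A: Watch C4 and its two partners, C8 and C9: at 50% of the stretch of the path in which the bonds change the electronic energy at B3LYP-D3(BJ)/def2-SVP in the gas phase is 29.3 kcal/mol above the minimum at the reactant end of the path, with C4-C8 at 1.76 Å (bond order 0.57), C4-C9 at 1.85 Å (0.42).

B: Do the two bonds change together or one after the other?

A: C4-C8 reaches half of its change at 45% of the stretch of the path in which the bonds change, and C4-C9 reaches half of its change at 47% of that stretch. On the sequence itself, the blind forecast that the two bonds would change together along the path is left without a verdict here.

B: How high is the barrier?

A: The calculation finds a barrier in electronic energy above the minimum at the reactant end of the path at ωB97M-V/def2-TZVP//B3LYP-D3(BJ)/def2-SVP in the gas phase that comes to 32.4 kcal/mol. Beside it stands a barrier in electronic energy above the minimum at the reactant end of the path at B3LYP-D3(BJ)/def2-SVP in the gas phase that comes to 29.6 kcal/mol. The blind forecast of 27.0 kcal/mol for the barrier in electronic energy above the minimum at the reactant end of the path at B3LYP-D3(BJ)/def2-SVP in the gas phase lies 2.6 kcal/mol under the calculated value.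

B: And C4-C9 further along?

A: The bond to look at is C4-C9: at 97% of the stretch of the path in which the bonds change the electronic energy at B3LYP-D3(BJ)/def2-SVP in the gas phase is 10.3 kcal/mol above the minimum at the reactant end of the path, with C4-C8 at 1.55 Å (bond order 0.88), C4-C9 at 2.25 Å (0.06). The point at 97% of that stretch is not the path's end: its energy stands 9.7 kcal/mol above the minimum at the product end of the path. That leaves a reaction energy of 0.6 kcal/mol in electronic energy between the minima at the two ends of the path at B3LYP-D3(BJ)/def2-SVP in the gas phase.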